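Trifluoromethyl member: `c1ccc([N-:2][N+:9]#[CH:7])cc1.FC(F)(F)C[C:6]#[CH:1]>>FC(F)(F)C[c:6]1[n:2](-c2ccccc2)[n:9][cH:7][cH:1]1`

Methoxymethyl member: `c1ccc([N-:2][N+:9]#[CH:7])cc1.COCC[C:6]#[CH:1]>>COCC[c:6]1[n:2](-c2ccccc2)[n:9][cH:7][cH:1]1`

The two reactions shown share their class: either one, taken from left to right as drawn, is a 1,3-dipolar cycloaddition of a nitrile imine to an alkyne.

The single change: the methylene on C6 carries a trifluoromethyl group in the trifluoromethyl member and a methoxymethyl group in the methoxymethyl member. Left-hand side, both members: two molecules. One is the nitrile imine, with phenyl on N2, N2 joined to N9, and N9 triple-bonded to C7; N2 has a formal negative charge and N9 a formal positive one. The other is a terminal alkyne with its triple bond between C1 and C6, hydrogen on C1 and the methylene on C6. Right-hand side, both members: one molecule, a pyrazole. Its ring runs N2, N9, C7, C1, C6 and back to N2. New on the right: C7-C1 and N2-C6. Gone: the triple bonds of C7-N9 and C1-C6, with each of these atom pairs still bonded in the ring, and the formal charges on N2 and N9. No pair of atoms bonded on the left comes apart on the right. Where the changed group sits: further off, on both sides. It is bound to the methylene, and the methylene is bound to C6, an alkyne carbon on the left and the ring carbon bonded to N2 on the right.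

Right-hand side less left-hand side, taken between the separate, relaxed molecules of the two sides: that is either member's reaction energy; reactants and products keep the structures optimised at B3LYP-D3(BJ)/def2-SVP, at whichever level their energy is computed; what is compared throughout is the electronic reaction energy in the gas phase; a difference of 1.0 kcal/mol or less is too close to call; above that, the lower reaction energy is the more negative or less positive one.

The trifluoromethyl member's reaction energy at B3LYP/def2-SVP amounts to -101.7 kcal/mol, the methoxymethyl member's to -100.3 kcal/mol; the two differ by 1.4 kcal/mol, with the trifluoromethyl member the lower.

Taken at B3LYP-D3(BJ)/def2-SVP, the reaction energy is -109.5 kcal/mol in the trifluoromethyl member's case and -108.7 kcal/mol in the methoxymethyl member's: too close to call, the difference being 0.8 kcal/mol.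

The methoxymethyl member's reaction energy less the trifluoromethyl member's equals the energy of an exchange on paper, in which the methoxymethyl member's reaction runs forwards and the trifluoromethyl member's backwards.

As the level changes, the trifluoromethyl member's reaction energy shifts by -7.8 kcal/mol, the methoxymethyl member's by -8.4 kcal/mol; that takes the difference from +1.4 kcal/mol to +0.8 kcal/mol: a change of 0.6 kcal/mol.

The count for this class covers 114 pairs built from 136 reactions: one reaction energy shifts by 7.9 kcal/mol and a pair's difference by 0.5 kcal/mol (median sizes); in eight pairs out of ten the difference changes by 1.4 kcal/mol at most; ranking is possible at B3LYP/def2-SVP for 94 pairs: at B3LYP-D3(BJ)/def2-SVP the ranking comes out the same in 85, opposite in none, too close to call in 9; that count includes this pair.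

Given a further pair from this class, take the difference as it stands at B3LYP/def2-SVP and use that value at B3LYP-D3(BJ)/def2-SVP: eight pairs out of ten stay within 1.4 kcal/mol; of the 94 ranked pairs the ranking survives in 85; the 0.5 kcal/mol of a difference compares with 7.9 kcal/mol for a reaction energy on its own: at least double; whether either level is right in itself, these counts do not say.

Held against that rule, this pair's difference changes by 0.6 kcal/mol, within the rule's 1.4 kcal/mol; and a ranking is possible at B3LYP/def2-SVP (the trifluoromethyl member lower) but not at B3LYP-D3(BJ)/def2-SVP.

How often such an estimate holds was counted on some computed cases of the class; for further cases it may hold less often.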